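Which groups sit on the reacting atoms in `N#Cc1ccc([N:7]=[N+:4]=[N-:8])cc1.O=C1NC(=O)[CH:3]=[CH:5]1>>N#Cc1ccc([N:7]2[N:4]=[N:8][C@H:3]3C(=O)NC(=O)[C@@H:5]23)cc1`? N7 carries the aryl ring, with a cyano group para to the azide. N8 is the terminal nitrogen and carries no substituent, and N4 stands between the two. C3 and C5 each carry one hydrogen and one carbonyl group of a five-membered ring, closed by the ring nitrogen.

What must change in the bonds? As drawn, from left to right, this step is a 1,3-dipolar cycloaddition of an azide to an alkene. Two bonds form, N7-C5 and N8-C3. N7-N4 drops to a single bond, and C5-C3 drops to a single bond. The product has a new five-membered ring fused to the ring with the two carbonyl groups.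

What should the substituents do to the climb? The forecaster reasoned that the two carbonyl groups would activate the double bond. It reasoned that the cyano group would pull density out of the azide and slightly weaken the orbital match. The forecaster concluded that the activation of the alkene would outweigh the effect of the cyano group.

What should the whole step release? The forecaster reasoned that turning two pi bonds into two sigma bonds would release a great deal of energy. It expected the fused rings and the newly tetrahedral carbons to take some of that back.

How high is the barrier? Here the convention needs stating: here the level is ωB97M-V/def2-TZVP//B3LYP-D3(BJ)/def2-SVP in the gas phase, energies are told in electronic energy and a barrier is measured from the separated molecules, save where something else is named. The calculation gives a barrier that comes to 16.3 kcal/mol in electronic energy above the separated molecules at ωB97M-V/def2-TZVP//B3LYP-D3(BJ)/def2-SVP in the gas phase. As for the height of the climb, the blind forecast of 19.0 kcal/mol for the barrier in electronic energy above the separated molecules at ωB97M-V/def2-TZVP//B3LYP-D3(BJ)/def2-SVP in the gas phase lies 2.7 kcal/mol over the calculated value.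

What does the kind of energy change? Zero-point energy comes next, with a barrier that comes to 17.1 kcal/mol in electronic energy with zero-point energy above the separated molecules at ωB97M-V/def2-TZVP//B3LYP-D3(BJ)/def2-SVP in the gas phase. Enthalpy comes in with a barrier that comes to 16.8 kcal/mol in enthalpy above the separated molecules at ωB97M-V/def2-TZVP//B3LYP-D3(BJ)/def2-SVP in the gas phase. Going from electronic energy to free energy (harmonic, 1 atm) at B3LYP-D3(BJ)/def2-SVP in the gas phase raises the barrier, counted from the separated molecules, by 13.3 kcal/mol. The value itself is a barrier that comes to 29.6 kcal/mol in free energy (harmonic, 1 atm) above the separated molecules at ωB97M-V/def2-TZVP//B3LYP-D3(BJ)/def2-SVP in the gas phase. The treatment of the low modes brings a barrier that comes to 30.6 kcal/mol in free energy (low modes after Grimme, 1 atm) above the separated molecules at ωB97M-V/def2-TZVP//B3LYP-D3(BJ)/def2-SVP in the gas phase.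

The standard state of a free energy for a dissolved species is a fixed reference concentration, at which every species is counted, in place of a fixed gas pressure. On that footing the climb stands at a barrier that comes to 27.7 kcal/mol in free energy (harmonic, 1 M) above the separated molecules at ωB97M-V/def2-TZVP//B3LYP-D3(BJ)/def2-SVP in the gas phase. With the low modes treated as before it is a barrier that comes to 28.8 kcal/mol in free energy (low modes after Grimme, 1 M) above the separated molecules at ωB97M-V/def2-TZVP//B3LYP-D3(BJ)/def2-SVP in the gas phase.

From where is the climb counted? Up to this point every figure has started from the separated molecules. A second starting point is the minimum at the reactant end of the path, where the calculation finds a barrier that comes to 20.7 kcal/mol in electronic energy above the complex of the two partners at ωB97M-V/def2-TZVP//B3LYP-D3(BJ)/def2-SVP in the gas phase. The same zero carries a barrier that comes to 24.9 kcal/mol in free energy (harmonic, 1 M) above the complex of the two partners at ωB97M-V/def2-TZVP//B3LYP-D3(BJ)/def2-SVP in the gas phase. Counted from the complex of the two partners the barrier in electronic energy at B3LYP-D3(BJ)/def2-SVP in the gas phase is 6.6 kcal/mol higher than counted from the separated molecules. Keep basis-set superposition in mind: with a double-zeta basis, partners that sit close use each other's basis functions, so the complex and the saddle point both come out a few kcal/mol too low relative to the separated molecules.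

Where does the step lead? The step ends with a reaction energy that comes to -28.8 kcal/mol in electronic energy between the separate, relaxed molecules of the two sides at ωB97M-V/def2-TZVP//B3LYP-D3(BJ)/def2-SVP in the gas phase. The blind forecast of -31.0 kcal/mol for the reaction energy in electronic energy between the separate, relaxed molecules of the two sides at ωB97M-V/def2-TZVP//B3LYP-D3(BJ)/def2-SVP in the gas phase lies 2.2 kcal/mol under the calculated value. The path shows a reaction energy that comes to -24.3 kcal/mol in electronic energy between the minima at the two ends of the path at ωB97M-V/def2-TZVP//B3LYP-D3(BJ)/def2-SVP in the gas phase. Its companion figure is a reaction energy that comes to -20.6 kcal/mol in electronic energy between the minima at the two ends of the path at B3LYP-D3(BJ)/def2-SVP in the gas phase.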